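Start with what the drawing shows. One partner, `C[NH+:4](C)[CH2-:8]`, has a nitrogen, N4, that carries two methyl groups and one hydrogen and bears a formal plus charge. Its fourth neighbour is C8, a methylene end with a formal minus charge, so the two charges sit on adjacent atoms. The other partner, `C[CH3:3]`, is ethane, and its reacting carbon C3 carries one methyl group and three hydrogens, H3 among them.

The reaction as drawn is `C[NH+:4](C)[CH2-:8].C[CH3:3]>>C[NH:4]C.C[CH2:3][CH3:8]`. Read the two sides against each other, atom by atom. On the left C8 is bonded to N4 and H3 is bonded to C3. On the right C8 is bonded to C3 and to the former H3, and N4 has lost C8. So C8-H3 forms, C3-C8 forms, C8-N4 breaks and C3-H3 breaks. That leaves `C[NH:4]C`, with N4 neutral and still holding its two methyl groups and its hydrogen, and `C[CH2:3][CH3:8]`, in which C8 is a methyl group on C3. As drawn, a methylene unit passes from a nitrogen into a carbon-hydrogen bond of ethane. That leaves three plain things to ask: where the top of the climb lies, how high it stands and in what sequence the bonds go.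

For the numbers from here on, the level is B3LYP-D3(BJ)/def2-SVP in the gas phase and the energies are given in electronic energy, unless something else is named; a barrier is counted from the complex of the two partners. Bond orders are Wiberg bond orders in the IAO basis and charges are IAO charges.

Look at the four bonds around C8 and H3 in the calculation. 1% into the stretch of the path in which the bonds change, the electronic energy at B3LYP-D3(BJ)/def2-SVP in the gas phase stands at 6.1 kcal/mol above the complex of the two partners; C8-H3 is 2.01 Å long (bond order 0.06), C3-C8 is 2.95 Å long (0.04), C8-N4 is 1.68 Å long (0.79), C3-H3 is 1.11 Å long (0.90).

How do C8-N4 and C8-H3 stand once the path has run on? 49% into that stretch the energy stands at 26.6 kcal/mol; C8-H3 is 1.54 Å long (bond order 0.23), C3-C8 is 2.50 Å long (0.21), C8-N4 is 2.19 Å long (0.39), C3-H3 is 1.15 Å long (0.73). Mind you, at 49% of that stretch the path is not yet at its end: the energy there lies 93.2 kcal/mol above the minimum at the product end of the path. The calculation gives a -66.6 kcal/mol reaction energy in electronic energy between the minima at the two ends of the path at B3LYP-D3(BJ)/def2-SVP in the gas phase.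

Where does the transition state lie? The transition state comes at 71% of the stretch of the path in which the bonds change, and judged by how far the bond changes have come, the transition state is central. How high is that point? The climb to it comes out as a 31.6 kcal/mol barrier in electronic energy above the complex of the two partners at B3LYP-D3(BJ)/def2-SVP in the gas phase. Beside that stands a 37.7 kcal/mol barrier in electronic energy above the complex of the two partners at ωB97M-V/def2-TZVP//B3LYP-D3(BJ)/def2-SVP in the gas phase.

Do the four bonds change together or one after the other? Along the path C8-H3 lags behind C8-N4, and along the path C3-C8 lags behind C8-N4. Along the path C3-H3 lags behind C8-N4. Along the path the bonds change in one stage. Bond by bond, C8-N4 is half changed at 41% of the stretch of the path in which the bonds change, and C8-H3 is half changed at 70% of that stretch.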